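What the forecaster had in front of it was a pair of structures and a list of the bonds that change, along with the level and the medium asked about; what it could not see was any number of the calculation. The step as drawn is `C[C@H:9]1[N:8]=[CH:5]O[O:7]1>>C/[CH:9]=[N:8]/[CH:5]1O[O:7]1`.

The reactant is a five-membered ring of C9, N8, C5 and two oxygens. O7 is bound to C9, the second oxygen is bound to C5, a methyl group sits on C9, and C5 and N8 are joined by a double bond. In the drawn product, C5 and the two oxygens make a three-membered ring, N8 links C5 to C9, and C9 still carries its methyl group. Hence C5-O7 forms, C9-O7 breaks, C5-N8 drops to a single bond and C9-N8 rises to a double bond. All four of these bonds lie among C5, N8, C9 and O7. The second oxygen stays bound to C5 on both sides, and the methyl group stays on C9.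

Three things can be asked of such a step: how high its saddle point lies, how long the two changing carbon-oxygen bonds are there, and where that point stands along the path.

The forecaster reasoned that the methyl group on C9 would help the departing side. C9 should develop some positive character as O7 leaves, and the methyl group should stabilise it. The lone pair on N8 was expected to push into the forming double bond to C9. The forecaster judged that a carbon already bearing one oxygen should be electrophilic enough to accept O7. It also expected a cost, since entering the three-membered ring would bend the peroxide oxygen into a tight angle. The forecaster concluded that trading a carbon-oxygen bond and building that tight ring for a new double bond would be close to thermoneutral or uphill. On those terms the barrier should belong to a rearrangement that forms a tight ring and not to a simple bond rotation. For the shape of the saddle point, the forecaster argued from the ring on the product side and from a reaction at best slightly favourable. The transition state should therefore resemble the product, with a fairly short C5-O7 and a stretched C9-O7. It should lie late along the path.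

Everything from here on belongs to the calculated model of the step. For the energies, the level is ωB97M-V/def2-TZVP//B3LYP-D3(BJ)/def2-SVP in the gas phase and the energies are given in electronic energy, unless something else is named; a barrier is counted from the minimum at the reactant end of the path. With the saddle point and the minima on both sides kept as optimised at B3LYP-D3(BJ)/def2-SVP, the barrier in electronic energy above the minimum at the reactant end of the path in the gas phase comes to 68.6 kcal/mol at B3LYP-D3(BJ)/def2-SVP, 74.4 kcal/mol at M06-2X/def2-TZVP and 70.8 kcal/mol at ωB97M-V/def2-TZVP. The blind forecast of 45.0 kcal/mol for the barrier in electronic energy above the minimum at the reactant end of the path at ωB97M-V/def2-TZVP//B3LYP-D3(BJ)/def2-SVP in the gas phase lies 25.8 kcal/mol under the calculated value. The step as a whole comes with a 21.3 kcal/mol reaction energy in electronic energy between the minima at the two ends of the path at ωB97M-V/def2-TZVP//B3LYP-D3(BJ)/def2-SVP in the gas phase.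

The geometry comes next, beginning at the bond that breaks. The optimised structures have a C9-O7 distance of 1.46 Å at the reactant end of the path and a C9-O7 distance of 2.28 Å at the transition state. The forecast of 2.05 Å for C9-O7 is 0.23 Å shorter than the calculated value. The bond that forms shows a C5-O7 distance of 1.38 Å at the product end of the path and a C5-O7 distance of 1.92 Å at the transition state. The forecast of 1.80 Å for C5-O7 is 0.12 Å shorter than the calculated value and counts as a hit.

The motion at the saddle point involves both of these bonds. The computed structure there has a single imaginary frequency of 616i cm-1. C5-O7 makes up 66% of the stretching of the two forming and breaking bonds in the imaginary mode, and C9-O7 makes up 34% of the stretching of the two forming and breaking bonds in the imaginary mode. The path has a single stage.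

Distances alone leave open how far each bond has changed, and a second measure is needed: by bond order is meant the Wiberg bond order in the IAO basis, by charge the IAO charge, at B3LYP-D3(BJ)/def2-SVP. At the carbon of the new bond the calculation has 0.20 e on C5 at the reactant end of the path and 0.35 e on C5 at the transition state. At its oxygen the same pair of points carries -0.23 e on O7 at the reactant end of the path and -0.38 e on O7 at the transition state. Within the carbon-nitrogen framework the saddle point has a C5-N8 bond order of 1.46 and a C9-N8 bond order of 1.43. The two carbon-oxygen bonds stand at a C5-O7 bond order of 0.33 and a C9-O7 bond order of 0.31. C5-O7 has covered 34% of the way to its product bond order, and C9-O7 has covered 68% of the way to its product bond order. On average the two forming and breaking bonds stand at 51% of their change in bond order, and the structure has a synchronicity of 0.67 at the transition state. As to the position of the saddle point along the path, the blind forecast that the transition state would be late does not hold: the saddle point is central.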